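`C/[CH:7]=[CH:2]/[CH2:8][O:3][CH:9]=[CH2:6]`

One bond has to be made and one has to be broken: C6-C7 forms and O3-C8 breaks. Four further bonds change to match: C9-O3 rises to a double bond, C8-C2 rises to a double bond, C6-C9 drops to a single bond and C2-C7 drops to a single bond.

The starting material is a small open-chain ether, `C=COC/C=C/C`, and with its reacting atoms labelled it is `C/[CH:7]=[CH:2]/[CH2:8][O:3][CH:9]=[CH2:6]`. Start at the oxygen and work outward. O3 has two carbon neighbours. On one side stands C9, which carries one hydrogen and is double-bonded to C6, a terminal methylene carbon. On the other side stands C8, a methylene carbon joined by a single bond to C2. C2 is double-bonded to C7, and that double bond is drawn trans. Each of these two alkene carbons carries one hydrogen, and C7 also carries a methyl group, the one carbon substituent on the chain. Read from end to end, the six atoms run C6, C9, O3, C8, C2, C7, so the two ends that join are a bare methylene carbon and the carbon with the methyl group.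

The product is `C=C[C@H](C)CC=O`, labelled `C[C@H:7]([CH2:6][CH:9]=[O:3])[CH:2]=[CH2:8]`. It is an open-chain aldehyde with a terminal vinyl group. O3 is now the carbonyl oxygen on C9, which still has its one hydrogen. C6 is now a methylene carbon in the chain, linking C9 to C7. The methyl group stays on C7, which is now a saturated carbon bearing four different groups: the methyl group, a hydrogen, the chain through C6 to the aldehyde, and the vinyl group. That makes C7 a stereocentre, drawn with one configuration. C2 and C8 make up the vinyl group, with C8 as its methylene end. Neither structure contains a ring.

54 reactions that we have computed ourselves make up a card of this reaction's class: each, as drawn, a Claisen-type [3,3]-sigmatropic rearrangement of an allyl vinyl or allyl aryl ether, sulfide or amine, each with a path that joins its two ends; all of them are computed here along the path that passes through a boat-shaped saddle point, start from a 6-substituted allyl vinyl ether, and vary in the (E) group on the end carbon of the allyl part. The level is ωB97M-V/def2-TZVP//B3LYP-D3(BJ)/def2-SVP in the gas phase, the energies are electronic, and a barrier counts from the minimum at the reactant end of the path. The card's median barrier is 37.1 kcal/mol, and eight of ten of its barriers lie between 35.6 kcal/mol and 38.0 kcal/mol. With each member left out in turn, the median of the others misses its barrier by 0.7 kcal/mol on the mean and comes within two kcal/mol for 93% of them. Made without this reaction, the estimate is 37.1 kcal/mol. Its calculated barrier is 37.2 kcal/mol. This barrier lies inside the span in which eight of ten of the card's barriers lie. The estimate missed by 0.1 kcal/mol, too low; that is smaller than the card's mean error of 0.7 kcal/mol. At the saddle point, C6-C7 measures 2.40 Å to 2.48 Å in eight of ten of the card's reactions, 2.45 Å by the card's estimate and 2.43 Å in the calculation; O3-C8 measures 1.98 Å to 2.08 Å in eight of ten of the card's reactions, 2.03 Å by the card's estimate and 2.01 Å in the calculation. The saddle point is central, judged by how far the bond changes have come.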